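Next to the reacting carbon in `CC(C)(c1ccc(C#N)cc1)[CH:4]=[O+:8][BH3-:9]>>CC(C)(c1ccc(C#N)cc1)[CH2:4][O:8][BH2:9]` stands a quaternary carbon carrying two methyl groups and a benzene ring, and the ring has a cyano group para to that quaternary carbon. The quaternary carbon bears no hydrogen. The reacting carbon itself is C4. On the left of the arrow it has one hydrogen of its own and a double bond to O8, so this is an aldehyde carbonyl. O8 is drawn with a formal plus charge and a further bond, to boron. That boron, B9, is drawn with a formal minus charge and three hydrogens, and one of those hydrogens, the one that moves, is called H9 here. The left side is therefore an aldehyde with a borane held on its oxygen.

Now the right side. C4 holds two hydrogens, its own and the former H9, and stands as a methylene group between the quaternary carbon and O8. O8 has two single bonds, one to C4 and one to B9. B9 keeps two hydrogens, and the formal charges on O8 and B9 are gone. The ring, the cyano group and the two methyl groups are drawn the same on both sides.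

So the job is plain to state: this is the hydrogen delivery of a borane reduction of an aldehyde, seen on one molecule. The drawing has one species on each side, so the hydrogen changes place inside that molecule. H9 starts on B9, and B9 is two bonds from C4 through O8. How high is the pass for that transfer?

No structure was relaxed in a solvent: each number there rests on single points at the gas-phase geometries and is set against the gas phase; energies are electronic, at B3LYP-D3(BJ)/def2-SVP, the barrier counted from the minimum at the reactant end of the path; 0.5 kcal/mol or less counts as about the same. The calculation gives this transfer of H9 from B9 to C4 a barrier of 14.8 kcal/mol in the gas phase. The conductor-like model raises the barrier by 3.6 kcal/mol in acetonitrile and raises it by 2.0 kcal/mol in toluene. SMD raises the barrier by 4.2 kcal/mol in acetonitrile and raises it by 2.0 kcal/mol in toluene. For acetonitrile SMD leaves the barrier 0.6 kcal/mol above the conductor-like model's, the larger of the two gaps between the models. Charges are IAO charges. The named atoms are the carbonyl carbon C4, its oxygen O8, the boron B9 and the hydrogen H9 on boron, and at them H9-C4 forms, B9-H9 breaks and C4-O8 drops to a single bond. Signs aside, the named atoms bear 0.14 e more charge at the transition state than at the reactant end of the path. In every 100 steps computed alike whose named atoms bear over 0.10 e more charge, signs aside, at the transition state, acetonitrile in the conductor-like model lowers the barrier in 62, raises it in 17 and leaves it about the same in 21: this step belongs to the 17 with the higher barrier; in SMD acetonitrile raises this step's barrier.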